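How does the step `CO[C:7]1=[N:4][C@H:1](c2cccc(Cl)c2)[CH2:2]1>>CO[C:7](/[N:4]=[CH:1]/c1cccc(Cl)c1)=[CH2:2]` run, from the bonds that change to its transition state and its end point?

C2-C1 breaks, and it is the one bond that is lost outright. C2-C7 rises to a double bond, N4-C1 rises to a double bond, and C7-N4 drops to a single bond. The three pairs C2-C7, N4-C1 and C7-N4 are bonded on both sides of the arrow, and their drawn orders differ. The step drawn here, read from left to right, is a four-electron ring opening of a 1-azetine.

Next come the groups. The reactant holds a four-membered ring with one nitrogen and three carbons. C7 carries the methoxy group and is double-bonded to N4. C1 carries the chlorophenyl group and one hydrogen. C2 is the ring methylene, joined to both C1 and C7. In the product C2 is a terminal methylene on C7, which keeps the methoxy group, and C1 is the imine carbon bearing the aryl ring, with N4 linking C7 and C1.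

That leaves four questions. How far has C2-C1 stretched at the transition state? Where do the three other bonds stand at that point? Which end of the breaking bond takes up charge? How high is the saddle point, and where does the step end?

The charges are IAO charges and the bond orders are of Wiberg's kind, in the IAO basis, at B3LYP-D3(BJ)/def2-SVP.

The calculation locates a saddle point with a single imaginary frequency of 549i cm-1. Along the path the breaking bond goes from C2-C1 at 1.57 Å at the reactant end of the path to C2-C1 at 2.16 Å at the transition state. At this saddle point the bond that breaks stands as C2-C1 with a bond order of 0.53, and C2-C1 has covered 49% of the way to its product bond order. The three other bonds appear as C2-C7 with a bond order of 1.26, N4-C1 with a bond order of 1.26 and C7-N4 with a bond order of 1.48. This is a central transition state, and along the path the bonds change in one stage.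

Now the two ends of the breaking bond. For the methylene carbon the calculation pairs C2 with a charge of -0.29 e at the reactant end of the path with C2 with a charge of -0.39 e at the transition state. For the carbon with the aryl ring the pairing is C1 with a charge of 0.02 e at the reactant end of the path with C1 with a charge of 0.05 e at the transition state.

That leaves the energies. Unless something else is named, an energy here is an electronic energy at ωB97M-V/def2-TZVP on geometries from B3LYP-D3(BJ)/def2-SVP in the gas phase, and a barrier is counted from the reactant at its lowest located minimum. The computed climb to the saddle point is a barrier in electronic energy above the reactant at its lowest located minimum at ωB97M-V/def2-TZVP//B3LYP-D3(BJ)/def2-SVP in the gas phase that comes to 34.3 kcal/mol. For the end of the step the calculation gives a 1.6 kcal/mol reaction energy in electronic energy between the separate, relaxed molecules of the two sides at ωB97M-V/def2-TZVP//B3LYP-D3(BJ)/def2-SVP in the gas phase.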